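Student: What happens to these two molecules, bond by bond, and how high is the climb on the way?

Tutor: Let us stand at the reactant end, with both molecules exactly as drawn. The step as drawn is `CC[N+:6](=[CH2:4])[O-:1].C1COC(C[C:8]#[CH:2])O1>>CC[N:6]1[CH2:4][CH:2]=[C:8](CC2OCCO2)[O:1]1`. As drawn, from left to right, this step is a 1,3-dipolar cycloaddition of a nitrone to an alkyne.

Take the molecule on the left, `CC[N+:6](=[CH2:4])[O-:1]`. N6 carries a positive formal charge and O1 a negative one, and the two atoms are bonded to each other. N6 is also double-bonded to the methylene carbon C4, and it bears an ethyl group. Now its partner, `C1COC(C[C:8]#[CH:2])O1`. C8 and C2 share a triple bond. C2 is the terminal carbon and carries a hydrogen. C8 carries a methylene group. That methylene group is attached to a saturated five-membered ring with two oxygen atoms.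

Compare this with the other side of the arrow, `CC[N:6]1[CH2:4][CH:2]=[C:8](CC2OCCO2)[O:1]1`. Walk round its new ring: N6 to C4, C4 to C2, C2 to C8, C8 to O1, and O1 back to N6. Two bonds form, C4-C2 and O1-C8. C4-N6 drops to a single bond. C2-C8 drops to a double bond. The ethyl group stays on N6, and the methylene group stays on C8.

To follow the path we need two conventions. Unless something else is named, an energy here is an electronic energy at B3LYP-D3(BJ)/def2-SVP in the gas phase and a barrier is counted from the complex of the two partners. Also, by bond order is meant the Wiberg bond order in the IAO basis.

Now look at the pairs of atoms that must join, C4 with C2 and O1 with C8. At 2% of the stretch of the path in which the bonds change, the electronic energy at B3LYP-D3(BJ)/def2-SVP in the gas phase is 8.0 kcal/mol above the complex of the two partners, with C4-C2 at 2.64 Å (bond order 0.06), O1-C8 at 2.54 Å (0.05).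

Where does the transition state lie? The transition state is reached at 39% of the stretch of the path in which the bonds change.

How high does it stand? The computed climb comes out as a barrier of 17.0 kcal/mol above the complex of the two partners, in electronic energy at B3LYP-D3(BJ)/def2-SVP in the gas phase. Beside it stands a barrier of 19.4 kcal/mol above the complex of the two partners, in electronic energy at ωB97M-V/def2-TZVP//B3LYP-D3(BJ)/def2-SVP in the gas phase.

Is this transition state early or late? Early or late is judged here by the bond orders: on average the two forming bonds have come 31% of their way at the transition state (early under 40%, late over 60%), which makes it early; the place on the way, in per cent of the stretch, is a second measure.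

Along the path the bonds change in one stage.

Look once more at C4-C2 and O1-C8. At 74% of the stretch of the path in which the bonds change, the electronic energy at B3LYP-D3(BJ)/def2-SVP in the gas phase is 5.4 kcal/mol below the complex of the two partners, with C4-C2 at 1.70 Å (bond order 0.86), O1-C8 at 1.82 Å (0.70). At 74% of that stretch the path is not yet at its end: the energy there lies 34.5 kcal/mol above the minimum at the product end of the path. The calculation gives a -39.9 kcal/mol reaction energy between the minima at the two ends of the path, in electronic energy at B3LYP-D3(BJ)/def2-SVP in the gas phase.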